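For `C(N)[C@@H]([CH2:5])[C@@H]1Oc2ccc(OC)cc2C1.O(C(=O)[CH:4]=[CH2:2])C>>O=C(OC)[CH:4][CH2:2][CH2:5][C@@H]([C@H]1Cc2cc(OC)ccc2O1)CN`, which bonds change, how long is the forming bond at the transition state, and how high is the barrier? C5 is a terminal methylene carbon that bears the unpaired electron. Its one carbon neighbour carries an aminomethyl group and the carbon next to the ring oxygen. C4 bears the ester group, and C2 is the unsubstituted methylene end of the alkene. The C5-C2 bond forms, and C2-C4 becomes a single bond. In kind, the step is an addition of a carbon radical to an alkene with an acceptor group.

The forecaster reasoned that C5 should be reactive and fairly nucleophilic because it has no stabilising substituent. It reasoned that polar help and a clearly downhill step should give an early transition state. It expected the forming C5-C2 bond to be long there. The forecaster thought that the barrier should begin with an intrinsic electronic part. It argued that the weak attraction between the partners and the tightening of soft motions should each add to that part.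

The double bond of the methyl acrylate carries C2-C4 measuring 1.32 Å at the start of the path. The new bond and the former double bond appear in the optimised saddle point structure with C5-C2 measuring 2.32 Å at the transition state and a C2-C4 distance of 1.35 Å at the saddle point. The same two bonds then show a C5-C2 length of 1.54 Å at the path's product end and a C2-C4 distance of 1.49 Å at the path's product end. On the forming bond, the blind guess of 2.30 Å for C5-C2 at the transition state proved 0.02 Å too short.

Now the energies: the scale is gas-phase free energy (298 K, 1 atm, low modes after Grimme), from the partners' complex. The origin of energies and structures is OrbMol v2, which is a neural network potential. The step faces a barrier of 7.7 kcal/mol. The blind guess of 8.0 kcal/mol for the barrier was 0.3 kcal/mol too high. Last comes a reaction energy of -21.6 kcal/mol between the two end minima. Just one starting arrangement and conformer of the partners was followed. The potential was built to copy ωB97M-V in def2-TZVPD.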